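Picture what the forecaster had in hand: two drawn structures, the list of bonds that change, the method and the medium. What was missing? Every number of the calculation. Let us read the same drawings. The whole reaction is `CO[C:8]1=[CH:2][CH:4]=[CH:6]C1.N#C[C:1](C#N)=[CH2:7]>>CO[C@@:8]12C[C@@H:6]([CH:4]=[CH:2]1)[CH2:7][C:1]2(C#N)C#N`. To fix names, partner A is `CO[C:8]1=[CH:2][CH:4]=[CH:6]C1`, which bears C2, C4, C6 and C8, and partner B is `[CH2:7]=[C:1](C#N)C#N`, which bears C1 and C7. In partner A a methoxy group stands on C8, and the chain C8, C2, C4, C6 lies in a five-membered ring. In partner B two cyano groups stand on C1, while C7 is a plain methylene end. Two new bonds are needed, C8-C1 forms and C6-C7 forms, and the reacting atoms make a ring of six atoms at the saddle point.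

How did the reasoning go from there? The forecaster reasoned that the methoxy group pushes electron density through the diene toward C6. It reasoned that the two cyano groups pull density away from C7. The bond between these two carbons should therefore be the more advanced one at the saddle point. The forecaster argued that C8 and C1 both carry no hydrogen, so that their contact would be resisted and would stay long. For the barrier, the forecaster thought that so good an electronic pairing should leave only a small electronic hump. It assumed that the ring already fixes the diene in its reactive form, so that no conformational price would be paid. The forecaster judged that the free energy should come mainly from joining two molecules into one. With one bond partly made, the other just starting and a strongly exergonic reaction, the forecaster concluded that the saddle point would lie early.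

Now to the optimised saddle point, which has a single imaginary frequency of 385i cm-1. How long is the bond at the methylene end? The geometry shows a C6-C7 distance of 2.05 Å at the transition state. The forecast of 2.05 Å for C6-C7 came out exactly right, which counts as a hit. And the other contact, between the two carbons without hydrogen? There you find a C8-C1 distance of 2.82 Å. On this distance, the forecast of 2.75 Å for C8-C1 came out 0.07 Å too short, which counts as a hit.

Where do the two partners stand in energy? A convention is needed here: barriers are counted from the separated molecules; unless something else is named they are given in free energy (low modes after Grimme, 1 atm), in the gas phase, at PBE0-D3(BJ)/def2-TZVP//B3LYP-D3(BJ)/def2-SVP. The calculation gives a barrier in free energy (low modes after Grimme, 1 atm) above the separated molecules at PBE0-D3(BJ)/def2-TZVP//B3LYP-D3(BJ)/def2-SVP in the gas phase that comes to 10.1 kcal/mol. As to that height, the blind forecast of 17.0 kcal/mol for the barrier in free energy (low modes after Grimme, 1 atm) above the separated molecules at PBE0-D3(BJ)/def2-TZVP//B3LYP-D3(BJ)/def2-SVP in the gas phase came out 6.9 kcal/mol too high.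

How far have the bonds come? One more convention: charges are IAO charges and bond orders are Wiberg bond orders in the IAO basis, at B3LYP-D3(BJ)/def2-SVP. By that count, C6-C7 has covered 46% of the way to its product bond order at the transition state, and C8-C1 has covered 10% of the way to its product bond order. In the calculation, on average the two forming bonds stand at 28% of their change in bond order. That leaves the position of the saddle point along the path: the blind forecast that the transition state would be early holds: this is an early transition state.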